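Drawn from left to right, the step reads `C[BH-:8](C)[N+:7](C(F)(F)F)=[CH2:3]>>C[B:8](C)[N:7](C(F)(F)F)[CH3:3]`. The forecaster's first thought on seeing these structures was that H8 would migrate as a hydride from B8 to C3. The drawing itself gives the atoms for that thought. In the reactant, B8 has four neighbours: two methyl carbons, N7 and H8. N7 has three neighbours: B8, C3 and the carbon of the trifluoromethyl group. C3 is a methylene end, joined to N7 by a double bond. Two atoms bear formal charges, a negative one on B8 and a positive one on N7. In the product, B8 has three neighbours, the two methyl carbons and N7. C3 is now a methyl carbon, N7 still carries the trifluoromethyl group, and the drawing bears no formal charge. One bond forms as drawn, H8-C3, and one breaks, B8-H8, while C3-N7 drops to a single bond. As drawn, from left to right, this step is a hydride shift from boron to carbon in the Lewis adduct of a borane and an imine. The step starts from the Lewis adduct of the borane and the imine, and the B-N bond stays; this calculation treats that adduct alone, in the gas phase.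

The forecaster pictured the reactant as a borate and an iminium ion held together by the bond between B8 and N7. It reasoned that the loss of both formal charges would make the step strongly downhill. The forecaster argued that a nitrogen able to donate into the empty boron orbital would add to that driving force. The forecaster reasoned that the two methyl groups on B8 would make the borate a good hydride donor, since they would destabilize the negative charge. The trifluoromethyl group on N7 was expected to leave C3 very electrophilic, because it would withdraw electron density from the double bond. Both effects were expected to lower the barrier. The forecaster judged that the need to bridge B8 and C3 would add some cost to the barrier, but that the short distance across N7 should limit that cost. A large driving force and a very reactive hydride acceptor should place the transition state early. Such a structure would have B8-H8 only slightly stretched and H8-C3 still long. From these considerations the forecaster inferred a barrier height and a length for each of the two bonds.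

The calculation now takes over, and its conventions come first. What follows is electronic energy at ωB97M-V/def2-TZVP on geometries from B3LYP-D3(BJ)/def2-SVP in the gas phase wherever nothing else is named, with each barrier counted from the minimum at the reactant end of the path. The opening question is how high the climb from the adduct stands. On the geometries optimised at B3LYP-D3(BJ)/def2-SVP, the saddle point's and those of the minima on both sides, the barrier in electronic energy above the minimum at the reactant end of the path in the gas phase comes to 17.8 kcal/mol at B3LYP-D3(BJ)/def2-SVP, 18.3 kcal/mol at B3LYP/6-31G(d), 19.4 kcal/mol at M06-2X/6-31G(d), 18.0 kcal/mol at M06-2X/def2-TZVP and 17.4 kcal/mol at ωB97M-V/def2-TZVP. The blind forecast of 12.0 kcal/mol for the barrier in electronic energy above the minimum at the reactant end of the path at ωB97M-V/def2-TZVP//B3LYP-D3(BJ)/def2-SVP in the gas phase was 5.4 kcal/mol too low.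

The geometry comes next, beginning with the bond that H8 brings into the step. The optimised structures have B8-H8 measuring 1.23 Å at the reactant end of the path and B8-H8 measuring 1.26 Å at the transition state. The forecast of 1.35 Å for B8-H8 was 0.09 Å too long, which counts as a hit. The bond to carbon is the second distance to read. Along the path the calculation has H8-C3 measuring 1.09 Å at the product end of the path and H8-C3 measuring 1.91 Å at the transition state. The forecast of 1.55 Å for H8-C3 was 0.36 Å too short.

Distances alone leave open how far each bond has changed, and for that question another measure is needed. Bond orders are Wiberg bond orders in the IAO basis and charges are IAO charges, at B3LYP-D3(BJ)/def2-SVP. The two bonds to H8 have, at the saddle point, an H8-C3 bond order of 0.11 at the transition state and a B8-H8 bond order of 0.78. The two bonds around N7 appear there with a C3-N7 bond order of 1.55 and a B8-N7 bond order of 0.40. The charges describe the atoms around H8 in the same way. At B8 the path carries a charge of 0.00 e on B8 at the reactant end of the path and a charge of 0.13 e on B8 at the transition state. The migrating atom itself has a charge of -0.06 e on H8 at the reactant end of the path and a charge of 0.00 e on H8 at the transition state. At the receiving atom stand a charge of -0.03 e on C3 at the reactant end of the path and a charge of 0.01 e on C3 at the transition state. The path has a single stage. Measured against the two ends of that path, H8-C3 stands at 11% of its change in bond order at the transition state, and B8-H8 stands at 17% of its change in bond order. On average the two forming and breaking bonds stand at 14% of their change in bond order. On the character of the saddle point, the blind forecast that the transition state would be early holds: this is an early transition state.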